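`c1cc([C:4](=[O:2])/[CH:6]=[CH:3]\[O:5][SiH3:8])co1`

Notes for later, read from the structures. O2-Si8 has to form and O5-Si8 has to break; those are the two bonds drawn as made and lost. The reaction as drawn: `c1cc([C:4](=[O:2])/[CH:6]=[CH:3]\[O:5][SiH3:8])co1>>c1cc(/[C:4]([O:2][SiH3:8])=[CH:6]/[CH:3]=[O:5])co1`. The step drawn here, read from left to right, is a 1,5-shift of a silyl group between the two oxygens of a silyl enol ether of a 1,3-dicarbonyl compound.

Start on the left. Si8 carries three hydrogens and sits on O5. O5 sits on C3, C3 is double-bonded to C6, C6 is joined to C4, and C4 holds O2 as a carbonyl oxygen. The furan ring stands on C4 on both sides of the arrow. The chain between the two oxygens reads O2, C4, C6, C3, O5, with Si8 bound at the O5 end. On the right, Si8 sits on O2 and O5 has become an aldehyde oxygen on C3.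

For later, the bond orders are of Wiberg's kind, in the IAO basis. Reading the two drawings against each other, C4-C6 rises to a double bond and C3-O5 rises to a double bond, while O2-C4 drops to a single bond and C6-C3 drops to a single bond. So the two double bonds of the chain trade places, and the silyl group ends on the other oxygen.

What is open is the path itself: where the atoms stand along it, how high it climbs and where its transition state lies. The path has a single stage. For the energies, barriers are counted from the minimum at the reactant end of the path; unless something else is named they are given in electronic energy, in the gas phase, at B3LYP-D3(BJ)/def2-SVP.

How do O2-Si8 and O5-Si8 stand partway along? 50% into the stretch of the path in which the bonds change, the electronic energy at B3LYP-D3(BJ)/def2-SVP in the gas phase stands at 4.7 kcal/mol above the minimum at the reactant end of the path; O2-Si8 is 1.94 Å long (bond order 0.42), O5-Si8 is 1.87 Å long (0.52).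

Where does the transition state lie? The transition state lies at 56% of the stretch of the path in which the bonds change.

And how far have the bond changes come there? Judged by how far the bond changes have come at the transition state, 50% on average (under 40% early, over 60% late), the transition state is central; the per cent of the stretch says where it lies on the way, which is another measure.

How high is the climb? The climb comes out as a 5.1 kcal/mol barrier in electronic energy above the minimum at the reactant end of the path at B3LYP-D3(BJ)/def2-SVP in the gas phase, with a 5.4 kcal/mol barrier in electronic energy above the minimum at the reactant end of the path at ωB97M-V/def2-TZVP//B3LYP-D3(BJ)/def2-SVP in the gas phase beside it.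

Si8, O2 and O5 stay the atoms to watch. Where do O2-Si8 and O5-Si8 stand toward the close of the stretch? 99% into the stretch of the path in which the bonds change, the electronic energy at B3LYP-D3(BJ)/def2-SVP in the gas phase stands at 0.4 kcal/mol above the minimum at the reactant end of the path; O2-Si8 is 1.74 Å long (bond order 0.68), O5-Si8 is 2.32 Å long (0.18). For the whole step, the calculation finds a 0.2 kcal/mol reaction energy in electronic energy between the minima at the two ends of the path at B3LYP-D3(BJ)/def2-SVP in the gas phase.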